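How high is the barrier for this step, and how close can somebody come who has only the drawn structures to go on?

The forecaster could see the structures and the bonds that change, and it could see no number of the calculation. The drawn reaction is `CCC[CH2:8][OH:5].c1coc([CH:6]=[O:7])n1>>CCC[CH:8]=[O:5].c1coc([CH2:6][OH:7])n1`. As drawn, from left to right, this step is an uncatalysed transfer of two hydrogens from an alcohol to a carbonyl group. To fix the names, partner A is `CCC[CH2:8][OH:5]`, which bears H5, O5, C8 and H8, and partner B is `[O:7]=[CH:6]c1ncco1`, which bears C6 and O7.

Start with what the drawing tells anyone. In partner A, O5 carries H5 and C8 carries H8 along with the propyl chain. In partner B, C6 stands on the ring and is double-bonded to O7. To reach the products, H8 must pass from C8 to C6 and H5 must pass from O5 to O7. H8-C6 and H5-O7 form, while H8-C8 and O5-H5 break. C8-O5 rises to a double bond and C6-O7 drops to a single bond.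

Now follow the forecaster's thinking. The forecaster reasoned that a thermal shift of H8 between two carbons with no metal and no Lewis acid should be costly. It argued that the carbonyl of partner B would have to be polarized before C8 could give up H8. It thought that the ring of partner B should make C6 a good acceptor and help the barrier somewhat. The forecaster judged that this help would be outweighed, and it guessed a figure for the barrier from the structures alone. The forecaster assumed that the two sides should lie close in energy, and it concluded that the transition state would be central. It pictured H5 sitting between O5 and O7, and it pictured H8 shared between C8 and C6. It expected the two new bonds to be stretched beyond their normal lengths at that point, and it guessed a length for each.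

Now the climb. Unless something else is named, an energy here is an electronic energy at ωB97M-V/def2-TZVP on geometries from B3LYP-D3(BJ)/def2-SVP in the gas phase and a barrier is counted from the separated molecules. The calculation finds a barrier that comes to 27.5 kcal/mol above the separated molecules, in electronic energy at ωB97M-V/def2-TZVP//B3LYP-D3(BJ)/def2-SVP in the gas phase. The blind forecast of 38.0 kcal/mol for the barrier in electronic energy above the separated molecules at ωB97M-V/def2-TZVP//B3LYP-D3(BJ)/def2-SVP in the gas phase turned out 10.5 kcal/mol too high. From one side of the reaction to the other there is a reaction energy that comes to -4.3 kcal/mol between the separate, relaxed molecules of the two sides, in electronic energy at ωB97M-V/def2-TZVP//B3LYP-D3(BJ)/def2-SVP in the gas phase. At this level the step is more downhill than the forecaster assumed when it put the two sides close in energy.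

Next comes the saddle point itself, which carries a single imaginary frequency of 1495i cm-1. The optimised structure has an H8-C6 distance of 1.34 Å at the transition state. The forecast of 1.38 Å for H8-C6 turned out 0.04 Å too long, which counts as a hit. Between the two oxygens it has an H5-O7 distance of 1.19 Å. The forecast of 1.22 Å for H5-O7 turned out 0.03 Å too long, which counts as a hit. The two bonds that are breaking appear in the same structure with an H8-C8 distance of 1.35 Å and an O5-H5 distance of 1.19 Å.

How far has each bond come at that point? By bond order is meant the Wiberg bond order in the IAO basis, by charge the IAO charge, at B3LYP-D3(BJ)/def2-SVP. The bonds that form show an H8-C6 bond order of 0.46 at the transition state and an H5-O7 bond order of 0.44. The bonds that break show an H8-C8 bond order of 0.45 and an O5-H5 bond order of 0.44. The two bonds between carbon and oxygen stand at a C8-O5 bond order of 1.32 and a C6-O7 bond order of 1.30. Along the path the bonds change in one stage, and along the path H5-O7 and H8-C6 change together. The four forming and breaking bonds have made 52% of their change in bond order on average at the transition state, with a synchronicity of 0.99 at the transition state.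

So where does the saddle point stand on the path? The blind forecast that the transition state would be central holds: the transition state is central.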